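The forecaster thought first of a methyl group that has to jump. The starting material is `CC(=O)O/C(C)=C\N`, an acetate ester of an enol whose alkene carries an amino group at its outer carbon. The product is `CC(N)C1(C)OC1=O`, in which a three-membered ring holds the ester oxygen, the carbonyl carbon and the former alkene carbon. With labels the change is `C/[C:6](O[C:3](=O)[CH3:7])=[CH:2]/N>>C[C:6]1([CH:2](N)[CH3:7])O[C:3]1=O`. On the drawn structures C3-C6 forms and closes that small ring. C7-C3 breaks, which frees the methyl carbon from the carbonyl carbon. C7-C2 forms at the alkene carbon that bears the nitrogen.

The forecaster reasoned that a methyl group is a poor leaving group and an equally poor migrating group, since it has no lone pair and no pi system to support a bridged arrangement. It thought that the amino group should help somewhat as the methyl group arrives at its carbon. The forecaster judged that nothing in the molecule would make an alkyl shift easy. An alkyl shift and a small ring closing in one motion should therefore cost a very large barrier, in the forecaster's view. The forecaster expected the step to run strongly against the energy, since the small ring was thought to be costly and the conjugation of the enol ester would be given up. From that the forecaster inferred that the transition state should lie near the product. It pictured both new bonds as well formed there, and it expected the ring bond to be the shorter of the two, because the ring closure should come ahead of the methyl transfer.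

Now to the geometry of the saddle point, where the reacting atoms C7, C3, C6 and C2 form a ring of four atoms. For the landing methyl group the optimised structure has a C7-C2 distance of 2.30 Å at the transition state, against a C7-C2 distance of 1.53 Å at the product end of the path. The blind forecast of 2.15 Å for C7-C2 at the transition state came out 0.15 Å too short, which counts as a hit. The ring bond comes next, and here the calculation finds a C3-C6 distance of 1.46 Å, beside a C3-C6 distance of 1.46 Å at the product end of the path. On this second length, the blind forecast of 1.95 Å for C3-C6 at the transition state came out 0.49 Å too long. The bond that lets the methyl group go shows a C7-C3 distance of 1.93 Å, set against a C7-C3 distance of 1.51 Å at the reactant end of the path.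

How far has each bond come by its bond order? A word on the bookkeeping: the bond orders are of Wiberg's kind, in the IAO basis and the charges are IAO charges, at B3LYP-D3(BJ)/def2-SVP. By that count C3-C6 has covered 95% of the way to its product bond order at the transition state, while C7-C2 has covered 30% of the way to its product bond order. For the departing bond, C7-C3 has covered 49% of the way to its product bond order. The old alkene bond appears as C6-C2 with a bond order of 0.98. The motion over the top is marked by a single imaginary frequency of 665i cm-1, and within it C7-C3 makes up 72% of the stretching of the three forming and breaking bonds in the imaginary mode. As for the sequence, along the path C3-C6 changes before C7-C2, and the path runs in one stage. The methyl carbon carries -0.44 e on C7 at the reactant end of the path and -0.54 e on C7 at the transition state. Over the whole set, on average the three forming and breaking bonds stand at 58% of their change in bond order. Where the saddle point sits between the two ends: the blind forecast that the transition state would be late does not hold: this is a central transition state.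

That leaves the energies, and their convention is set once: the level is ωB97M-V/def2-TZVP//B3LYP-D3(BJ)/def2-SVP in the gas phase and the energies are given in electronic energy, unless something else is named; a barrier is counted from the minimum at the reactant end of the path. Between starting ester and small-ring product the computed result is a 17.1 kcal/mol reaction energy in electronic energy between the minima at the two ends of the path at ωB97M-V/def2-TZVP//B3LYP-D3(BJ)/def2-SVP in the gas phase. The climb to the saddle point comes out as a barrier of 97.2 kcal/mol in electronic energy above the minimum at the reactant end of the path at ωB97M-V/def2-TZVP//B3LYP-D3(BJ)/def2-SVP in the gas phase. The blind forecast of 68.0 kcal/mol for the barrier in electronic energy above the minimum at the reactant end of the path at ωB97M-V/def2-TZVP//B3LYP-D3(BJ)/def2-SVP in the gas phase came out 29.2 kcal/mol too low.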